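In `C[CH2:5][OH:9].C[C:7](C)=[N:3]c1ccc(Cl)cc1>>C[CH:5]=[O:9].C[CH:7](C)[NH:3]c1ccc(Cl)cc1`, a methyl group sits on C5, which also bears O9 of the hydroxyl group, and two methyl groups sit on C7. N3 carries a phenyl ring with chlorine para to the nitrogen. H5 stands on C5 and H9 on O9.

As drawn, from left to right, this step is an uncatalysed transfer of two hydrogens from an alcohol to an imine.

Which bonds must change? The H5-C5 and O9-H9 bonds break, and H5-C7 and H9-N3 form. C5-O9 rises to a double bond, and C7-N3 drops to a single bond.

What barrier should the structures allow? The forecaster reasoned that a hydride must move between two carbons that share no bond. It reasoned that both fragments must distort strongly. The forecaster expected the two methyl groups on C7 to hinder the approach and to make C7 a weaker hydride acceptor. The aryl group on N3 was thought to lower the basicity of that nitrogen.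

What should the step cost or release? The forecaster reasoned that oxidising the alcohol would cost roughly what saturating the carbon-nitrogen double bond would recover. It thought that conjugation with the aryl group and the methyl groups on C7 would favour the unsaturated side. The forecaster concluded that the step would tip slightly uphill.

How high is the barrier? Unless the sentence names something else, read every energy as electronic energy at ωB97M-V/def2-TZVP on geometries from B3LYP-D3(BJ)/def2-SVP in the gas phase and every barrier as measured from the separated molecules. The calculation finds a 29.1 kcal/mol barrier in electronic energy above the separated molecules at ωB97M-V/def2-TZVP//B3LYP-D3(BJ)/def2-SVP in the gas phase. The blind forecast of 40.0 kcal/mol for the barrier in electronic energy above the separated molecules at ωB97M-V/def2-TZVP//B3LYP-D3(BJ)/def2-SVP in the gas phase came out 10.9 kcal/mol too high.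

What becomes of that figure in other kinds of energy? Zero-point energy brings a 27.8 kcal/mol barrier in electronic energy with zero-point energy above the separated molecules at ωB97M-V/def2-TZVP//B3LYP-D3(BJ)/def2-SVP in the gas phase. Enthalpy comes next, with a 26.8 kcal/mol barrier in enthalpy above the separated molecules at ωB97M-V/def2-TZVP//B3LYP-D3(BJ)/def2-SVP in the gas phase. Free energy gives a 41.1 kcal/mol barrier in free energy (harmonic, 1 atm) above the separated molecules at ωB97M-V/def2-TZVP//B3LYP-D3(BJ)/def2-SVP in the gas phase. The treatment of low modes then yields a 41.3 kcal/mol barrier in free energy (low modes after Grimme, 1 atm) above the separated molecules at ωB97M-V/def2-TZVP//B3LYP-D3(BJ)/def2-SVP in the gas phase.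

A standard state is the reference concentration of each dissolved species, chosen in place of a reference pressure, against which a free energy is counted. On that footing the saddle point stands at a 39.3 kcal/mol barrier in free energy (harmonic, 1 M) above the separated molecules at ωB97M-V/def2-TZVP//B3LYP-D3(BJ)/def2-SVP in the gas phase. Beside it comes a 39.4 kcal/mol barrier in free energy (low modes after Grimme, 1 M) above the separated molecules at ωB97M-V/def2-TZVP//B3LYP-D3(BJ)/def2-SVP in the gas phase.

What do other levels give on the same structures? One set of structures, the saddle point and the minima on both sides as optimised at B3LYP-D3(BJ)/def2-SVP, gives a barrier in electronic energy above the separated molecules in the gas phase of 17.6 kcal/mol at B3LYP-D3(BJ)/def2-SVP, 27.6 kcal/mol at B3LYP/6-31G(d), 21.8 kcal/mol at ωB97X-D/def2-SVP and 29.1 kcal/mol at ωB97M-V/def2-TZVP. Set against B3LYP-D3(BJ)/def2-SVP, B3LYP/6-31G(d)//B3LYP-D3(BJ)/def2-SVP raises the barrier, counted from the separated molecules, by 10.0 kcal/mol; both barriers are in electronic energy in the gas phase. Set against B3LYP-D3(BJ)/def2-SVP, ωB97X-D/def2-SVP//B3LYP-D3(BJ)/def2-SVP raises the barrier, counted from the separated molecules, by 4.2 kcal/mol; both barriers are in electronic energy in the gas phase.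

What does a continuum solvent do? Going from the gas phase to a conductor-like polarizable continuum model of acetonitrile at B3LYP-D3(BJ)/def2-SVP, in electronic energy, raises the barrier, counted from the separated molecules, by 1.8 kcal/mol. Going from the gas phase to the SMD (solvation model based on density) continuum model of acetonitrile at B3LYP-D3(BJ)/def2-SVP, in electronic energy, raises the barrier, counted from the separated molecules, by 1.9 kcal/mol. Going from the gas phase to a conductor-like polarizable continuum model of toluene at B3LYP-D3(BJ)/def2-SVP, in electronic energy, raises the barrier, counted from the separated molecules, by 1.1 kcal/mol. Going from the gas phase to the SMD (solvation model based on density) continuum model of toluene at B3LYP-D3(BJ)/def2-SVP, in electronic energy, raises the barrier, counted from the separated molecules, by 1.3 kcal/mol.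

Where does the step lead? The path closes on a reaction energy that comes to -4.2 kcal/mol in electronic energy between the minima at the two ends of the path at B3LYP-D3(BJ)/def2-SVP in the gas phase. The step shows a reaction energy that comes to -5.1 kcal/mol in electronic energy between the minima at the two ends of the path at ωB97M-V/def2-TZVP//B3LYP-D3(BJ)/def2-SVP in the gas phase. The calculation adds a reaction energy that comes to -5.6 kcal/mol in electronic energy between the separate, relaxed molecules of the two sides at ωB97M-V/def2-TZVP//B3LYP-D3(BJ)/def2-SVP in the gas phase. The blind forecast of 2.0 kcal/mol for the reaction energy in electronic energy between the separate, relaxed molecules of the two sides at ωB97M-V/def2-TZVP//B3LYP-D3(BJ)/def2-SVP in the gas phase came out 7.6 kcal/mol too high.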